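I start with what is drawn. The reactant is `N#CC/C(N)=N/N`, with labels `N#[C:8][CH2:2]/[C:3](N)=[N:4]/N`. C8 is the carbon of a cyano group. It hangs on the methylene carbon C2. C2 is joined to C3. C3 carries an amino group and is doubly bonded to N4. N4 carries an amino group of its own. The product is `[CH2:2]=[C:3](N)[N:4](N)[C:8]#N`. There the cyano carbon sits on N4, and C2 is a terminal methylene.

I list the changes. N4-C8 forms. C2-C8 breaks. C2-C3 rises to a double bond. C3-N4 drops to a single bond. The cyano group moves from one end of a three-atom unit to the other end. The reacting atoms C2, C3, N4 and C8 form a ring of four atoms at the transition state.

What would one expect from the structures alone? The forecaster reasoned that the lone pair on N4 should be made more nucleophilic by the two amino groups nearby. It reasoned that this lone pair would start to bond to C8 while the old bond to C2 was still largely intact. The old bond was expected to let go only as the new one matured, and its electrons were expected to flow into the new double bond. The forecaster pictured the cyano carbon as roughly bridging at the saddle, so the geometry should be central. It thought the path would be one continuous stage, with nothing hidden on the way. On the height, the forecaster argued that the four-centre arrangement and the disturbed pi system should cost energy. It reasoned that the nucleophilic nitrogen and the flexible cyano carbon should bring the cost down again.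

Now I walk the path. I fix my conventions: barriers are counted from the minimum at the reactant end of the path; unless something else is named they are given in electronic energy, in the gas phase, at B3LYP-D3(BJ)/def2-SVP. And my terms: by bond order is meant the Wiberg bond order in the IAO basis, by charge the IAO charge.

I look at C8 and its two partners at the start of the stretch. In the calculation, 1% into the stretch of the path in which the bonds change, the electronic energy at B3LYP-D3(BJ)/def2-SVP in the gas phase stands at 21.6 kcal/mol above the minimum at the reactant end of the path; N4-C8 is 2.15 Å long (bond order 0.09), C2-C8 is 1.49 Å long (1.02).

Next I want the top of the profile. Where is it? I find that the transition state lies at 70% of the stretch of the path in which the bonds change. I look at the same two bonds there: 70% into the stretch of the path in which the bonds change, the electronic energy at B3LYP-D3(BJ)/def2-SVP in the gas phase stands at 55.9 kcal/mol above the minimum at the reactant end of the path; N4-C8 is 1.47 Å long (bond order 0.88), C2-C8 is 1.93 Å long (0.51).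

Where does each of the two bonds reach its midpoint? For the new bond, N4-C8 is half changed at 48% of the stretch of the path in which the bonds change. For the old bond, C2-C8 is half changed at 69% of that stretch. The sequence: the blind forecast that N4-C8 would change before C2-C8 along the path has the numbers leaning for it: they put N4-C8 ahead, though not by enough on every measure for a firm call.

On where the saddle sits, the forecast that the transition state would be central does not hold: judged by how far the bond changes have come, the transition state is late.

How many stages does the path have? The forecast that the path would run in one stage holds: the path has a single stage.

Now the height. The path's own level yields a 55.9 kcal/mol barrier in electronic energy above the minimum at the reactant end of the path at B3LYP-D3(BJ)/def2-SVP in the gas phase. A single-point energy on the same geometries puts beside it a 60.1 kcal/mol barrier in electronic energy above the minimum at the reactant end of the path at ωB97M-V/def2-TZVP//B3LYP-D3(BJ)/def2-SVP in the gas phase. As for the height, the blind forecast of 37.0 kcal/mol for the barrier in electronic energy above the minimum at the reactant end of the path at B3LYP-D3(BJ)/def2-SVP in the gas phase came out 18.9 kcal/mol too low.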